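Take the structures first, because everything today starts from them: `C/[CH:7]=[N+:2]1\CCC(=O)[N-:1]1.C[N:3]=[CH2:9]>>C[C@H:7]1[N:2]2CCC(=O)[N:1]2[N:3](C)[CH2:9]1`. Look at the left-hand molecule. C7 carries a methyl group and one hydrogen, and it is double-bonded to N2, which bears the formal positive charge. N2 is bonded to N1, which bears the formal negative charge, and N1 stands next to a carbonyl group. That molecule holds a five-membered ring. Now the partner: N3 carries a methyl group and is double-bonded to C9, a methylene end. What has to change? Two bonds form, C7-C9 and N1-N3. C7-N2 drops to a single bond. C9-N3 drops to a single bond. The step drawn here, read from left to right, is a 1,3-dipolar cycloaddition of an azomethine imine to an imine. This way round is one of two ways in which these two partners could add; calculation alone does not settle which way such partners take in an experiment.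

So you have one saddle point between these structures, and its transition state has the exo shape. How high is it? And when somebody says "the barrier", which number do they mean? Let us fix our terms: energies are given in electronic energy at ωB97M-V/def2-TZVP//B3LYP-D3(BJ)/def2-SVP in the gas phase and a barrier is counted from the separated molecules, unless something else is named.

Begin with the plainest number. This saddle point has a barrier of 14.5 kcal/mol at ωB97M-V/def2-TZVP//B3LYP-D3(BJ)/def2-SVP in the gas phase, in electronic energy, above the separated molecules. Now take one step along the ladder of energies. What is zero-point energy? It is the energy of vibration that a molecule keeps even in its lowest vibrational state. Count it in, and you read a barrier of 16.6 kcal/mol at ωB97M-V/def2-TZVP//B3LYP-D3(BJ)/def2-SVP in the gas phase, in electronic energy with zero-point energy, above the separated molecules. Seen as a shift, at B3LYP-D3(BJ)/def2-SVP in the gas phase, electronic energy with zero-point energy in place of electronic energy raises the barrier, counted from the separated molecules, by 2.1 kcal/mol.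

What comes next? Enthalpy, and the calculation places a barrier of 15.6 kcal/mol at ωB97M-V/def2-TZVP//B3LYP-D3(BJ)/def2-SVP in the gas phase, in enthalpy, above the separated molecules on that rung. Then you reach free energy, where the same saddle point has a barrier of 29.9 kcal/mol at ωB97M-V/def2-TZVP//B3LYP-D3(BJ)/def2-SVP in the gas phase, in free energy (harmonic, 1 atm), above the separated molecules. Seen as a shift again, at B3LYP-D3(BJ)/def2-SVP in the gas phase, free energy (harmonic, 1 atm) in place of electronic energy raises the barrier, counted from the separated molecules, by 15.4 kcal/mol.

Two choices remain on this ladder. What about the low modes? Treat them after Grimme, and you get a barrier of 29.8 kcal/mol at ωB97M-V/def2-TZVP//B3LYP-D3(BJ)/def2-SVP in the gas phase, in free energy (low modes after Grimme, 1 atm), above the separated molecules. And the standard state? Go back to the harmonic treatment, change the standard state, and you have a barrier of 28.0 kcal/mol at ωB97M-V/def2-TZVP//B3LYP-D3(BJ)/def2-SVP in the gas phase, in free energy (harmonic, 1 M), above the separated molecules. Make both choices at once, and the computed value is a barrier of 27.9 kcal/mol at ωB97M-V/def2-TZVP//B3LYP-D3(BJ)/def2-SVP in the gas phase, in free energy (low modes after Grimme, 1 M), above the separated molecules.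

Where does the step lead? The step has a reaction energy of -9.7 kcal/mol at ωB97M-V/def2-TZVP//B3LYP-D3(BJ)/def2-SVP in the gas phase, in electronic energy, between the minima at the two ends of the path. It also has a reaction energy of -5.3 kcal/mol at B3LYP-D3(BJ)/def2-SVP in the gas phase, in electronic energy, between the minima at the two ends of the path.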